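Faced with `C[C@@H:5]1[CH:4]=[C:1](C(F)(F)F)[CH2:2][C:9](=O)[O:8]1>>C/[CH:5]=[CH:4]\[C:1](C(F)(F)F)=[CH2:2].O=[C:9]=[O:8]`, the forecaster thought first that the six-membered ring would fall apart into two molecules. The step drawn here, read from left to right, is a retro-hetero-Diels-Alder loss of carbon dioxide from a 3,6-dihydro-2-pyranone to a diene.

What can be read off the drawing before any judgement is made? The ring runs from O8 to C5, which bears the methyl group, on to C4, then to C1, which bears the trifluoromethyl group, then to the methylene carbon C2 and the carbonyl carbon C9, and back to O8. C2-C9 and C5-O8 break. C2-C1 and C4-C5 rise to double bonds, C1-C4 drops to a single bond, and O8-C9 rises to a double bond in the carbon dioxide that leaves. That much is bookkeeping. It names the bonds that change and leaves open what has to be known next: how high the climb is, where on the path its summit lies, and how long the two breaking bonds are at that summit.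

On the height, the forecaster reasoned that two strong sigma bonds would have to stretch at once. It thought that delocalization at the saddle point would pay back only part of that price. It reasoned that the trifluoromethyl group should raise the barrier a little, and that the methyl group on C5 should partly cancel this. On the position of the summit, the forecaster argued that the release of so stable a molecule as carbon dioxide would leave the step between thermoneutral and mildly exothermic, and that the transition state should therefore sit near the middle of the path. On the lengths, the forecaster concluded that such a saddle point should have both C2-C9 and C5-O8 stretched beyond their normal values.

Each of these can be put to the calculation, one at a time. Energies come first: energies are given in electronic energy at ωB97M-V/def2-TZVP//B3LYP-D3(BJ)/def2-SVP in the gas phase, unless something else is named, and a barrier is counted from the minimum at the reactant end of the path. Does the surrounding medium matter to the climb? Going from the gas phase to a conductor-like polarizable continuum model of toluene at B3LYP-D3(BJ)/def2-SVP, in electronic energy, moves the barrier, counted from the reactant at its lowest located minimum, by 0.8 kcal/mol, which counts as about the same. Going from the gas phase to a conductor-like polarizable continuum model of acetonitrile at B3LYP-D3(BJ)/def2-SVP, in electronic energy, lowers the barrier, counted from the reactant at its lowest located minimum, by 1.8 kcal/mol. Does the height depend on the method chosen? With the saddle point and the minima on both sides kept as optimised at B3LYP-D3(BJ)/def2-SVP, the barrier in electronic energy above the minimum at the reactant end of the path in the gas phase comes to 45.9 kcal/mol at B3LYP-D3(BJ)/def2-SVP, 46.2 kcal/mol at B3LYP/6-31G(d), 55.1 kcal/mol at M06-2X/6-31G(d), 49.4 kcal/mol at PBE0-D3(BJ)/def2-TZVP and 52.7 kcal/mol at ωB97M-V/def2-TZVP. The blind forecast of 38.0 kcal/mol for the barrier in electronic energy above the minimum at the reactant end of the path at ωB97M-V/def2-TZVP//B3LYP-D3(BJ)/def2-SVP in the gas phase came out 14.7 kcal/mol too low.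

What does the whole step cost in energy? The calculation arrives at a reaction energy of 2.8 kcal/mol in electronic energy between the minima at the two ends of the path at ωB97M-V/def2-TZVP//B3LYP-D3(BJ)/def2-SVP in the gas phase.

The next thing to know is the geometry of the summit. The path carries C2-C9 measuring 1.52 Å at the reactant end of the path to C2-C9 measuring 1.81 Å at the transition state. The forecast of 2.18 Å for C2-C9 came out 0.37 Å too long. The second breaking bond runs from C5-O8 measuring 1.44 Å at the reactant end of the path to C5-O8 measuring 2.23 Å at the transition state. The forecast of 2.05 Å for C5-O8 came out 0.18 Å too short.

How much of each bond survives at that point? By bond order is meant the Wiberg bond order in the IAO basis, by charge the IAO charge, at B3LYP-D3(BJ)/def2-SVP. The two breaking bonds stand at C2-C9 with a bond order of 0.57 at the transition state and C5-O8 with a bond order of 0.24. And the bonds that gain order? The count gives C2-C1 with a bond order of 1.29, C4-C5 with a bond order of 1.43 and O8-C9 with a bond order of 1.54. The old ring double bond stands at C1-C4 with a bond order of 1.43.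

Does charge shift on the atoms of the breaking carbon-oxygen bond? The ring oxygen begins with O8 with a charge of -0.34 e at the reactant end of the path and then has O8 with a charge of -0.44 e at the transition state. The carbon on its far side carries C5 with a charge of 0.10 e at the reactant end of the path and then C5 with a charge of 0.08 e at the transition state.

Does the path fall into parts, and in what sequence do the bonds go? Along the path the bonds change in one stage, and along the path C5-O8 changes before C2-C9. How far has each bond come at the summit? C2-C9 has made 41% of its change in bond order at the transition state, and C5-O8 has made 73% of its change in bond order. On average the two breaking bonds stand at 57% of their change in bond order. The two changes set side by side yield a synchronicity of 0.71 at the transition state. The blind forecast that the transition state would be central holds: this is a central transition state.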